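All four paths start from the same pair of molecules, the dipole `C/[N+:8]([CH2-:1])=[CH:2]/C` and the alkene `C/[CH:3]=[CH:4]/CC#N`. In the dipole, N8 carries a methyl group and a formal positive charge, C1 is a methylene end with a formal negative charge, and C2, doubly bonded to N8, carries a methyl group. Across the double bond of the alkene, C3 carries a methyl group and C4 a cyanomethyl group. Every path forms two new carbon-carbon bonds, C2-N8 and C3-C4 each drop to a single bond, and the product is a saturated ring of five atoms that contains N8.

The paths part at the question of which end meets which. Path 2, drawn as `C/[N+:8]([CH2-:1])=[CH:2]/C.C/[CH:3]=[CH:4]/CC#N>>C[N:8]1[CH2:1][C@@H:4](CC#N)[C@H:3](C)[C@@H:2]1C`, forms C2-C3 and C1-C4, and path 1, drawn as `C/[N+:8]([CH2-:1])=[CH:2]/C.C/[CH:3]=[CH:4]/CC#N>>C[N:8]1[CH2:1][C@@H:4](CC#N)[C@H:3](C)[C@H:2]1C`, forms the same two bonds. Path 3, drawn as `C/[N+:8]([CH2-:1])=[CH:2]/C.C/[CH:3]=[CH:4]/CC#N>>C[N:8]1[CH2:1][C@H:3](C)[C@@H:4](CC#N)[C@H:2]1C`, forms C2-C4 and C1-C3, and path 4, drawn as `C/[N+:8]([CH2-:1])=[CH:2]/C.C/[CH:3]=[CH:4]/CC#N>>C[N:8]1[CH2:1][C@H:3](C)[C@@H:4](CC#N)[C@@H:2]1C`, forms the same two bonds. In the rings of path 2 and path 1, the methyl-bearing carbons C2 and C3 are bonded to each other, and C4 is bonded to C1; in the rings of path 3 and path 4, C4 is bonded to C2, and C3 to C1. Within each pair the products differ in the configuration at C2 and nowhere else. At the transition state the reacting atoms form a ring of five atoms on every path; it is exo on path 2 and path 4, endo on path 3 and path 1.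

Three questions stay open. How high is the barrier on each path? How evenly do the two forming bonds advance at each transition state? And do the reaction energies go along with the barriers?

Progress along each path can be read from the forming bonds, and by bond order is meant the Wiberg bond order in the IAO basis, by charge the IAO charge, at B3LYP-D3(BJ)/def2-SVP. Taking path 2 and path 3, one from each pairing of the ends, on average the two forming bonds stand at 26% of their change in bond order at the transition state of path 2, and on average the two forming bonds stand at 26% of their change in bond order at the transition state of path 3. For the remaining two paths, on average the two forming bonds stand at 26% of their change in bond order at the transition state of path 1, and on average the two forming bonds stand at 26% of their change in bond order at the transition state of path 4. On position along the path, the transition state is early in all four paths.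

As for the energies, here the level is ωB97M-V/def2-TZVP//B3LYP-D3(BJ)/def2-SVP in the gas phase, energies are told in electronic energy and a barrier is measured from the separated molecules, save where something else is named. Set beside one another, the four transition states come out in rising order of the barrier in electronic energy above the separated molecules at ωB97M-V/def2-TZVP//B3LYP-D3(BJ)/def2-SVP in the gas phase: path 4, 1.2 kcal/mol; path 1, 2.7 kcal/mol; path 2, 4.5 kcal/mol, and path 3, 4.5 kcal/mol, about the same. Path 4 is favoured over path 1, of the paths computed: the barrier in electronic energy above the separated molecules at ωB97M-V/def2-TZVP//B3LYP-D3(BJ)/def2-SVP in the gas phase of path 4 lies 1.5 kcal/mol below that of path 1. Against path 2, the barrier in electronic energy above the separated molecules at ωB97M-V/def2-TZVP//B3LYP-D3(BJ)/def2-SVP in the gas phase of path 4 lies 3.3 kcal/mol below that of path 2. Against path 3, the barrier in electronic energy above the separated molecules at ωB97M-V/def2-TZVP//B3LYP-D3(BJ)/def2-SVP in the gas phase of path 4 lies 3.3 kcal/mol below that of path 3.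

Turning from heights to the transition states themselves, how do the paired bonds compare? C2-C3 and C1-C4 are about equally far along at the transition state of path 2, and at the transition state of path 3, C1-C3 and C2-C4 are about equally far along. C1-C4 and C2-C3 are about equally far along at the transition state of path 1, and C1-C3 and C2-C4 are about equally far along at the transition state of path 4. The calculation assigns a synchronicity of 1.00 at the transition state of path 2 and a synchronicity of 0.94 at the transition state of path 3. Beside these stand a synchronicity of 0.99 at the transition state of path 1 and a synchronicity of 0.95 at the transition state of path 4. At the methylene end of the dipole the calculation places C1 with a charge of -0.30 e at the transition state of path 2 and C1 with a charge of -0.29 e at the transition state of path 3. The remaining two paths have C1 with a charge of -0.32 e at the transition state of path 1 and C1 with a charge of -0.31 e at the transition state of path 4.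

The four products remain. For the ring closed on the first of the paths discussed, the computed figure is a reaction energy on path 2 of -69.7 kcal/mol in electronic energy between the separate, relaxed molecules of the two sides at ωB97M-V/def2-TZVP//B3LYP-D3(BJ)/def2-SVP in the gas phase. Beside it stands a reaction energy on path 3 of -71.8 kcal/mol in electronic energy between the separate, relaxed molecules of the two sides at ωB97M-V/def2-TZVP//B3LYP-D3(BJ)/def2-SVP in the gas phase. Then comes a reaction energy on path 1 of -73.0 kcal/mol in electronic energy between the separate, relaxed molecules of the two sides at ωB97M-V/def2-TZVP//B3LYP-D3(BJ)/def2-SVP in the gas phase, and then a reaction energy on path 4 of -72.3 kcal/mol in electronic energy between the separate, relaxed molecules of the two sides at ωB97M-V/def2-TZVP//B3LYP-D3(BJ)/def2-SVP in the gas phase. Does the reaction energy go along with the barrier here? Among the four paths, in every pair that differs in both, the lower barrier in electronic energy above the separated molecules at ωB97M-V/def2-TZVP//B3LYP-D3(BJ)/def2-SVP in the gas phase goes with the lower reaction energy between the separate, relaxed molecules of the two sides; in two further pairs the barrier differs though the reaction energy does not.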